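`C/[N+:8]([CH2-:4])=[CH:7]/C#N.CC(C)(C)[C:3]#[CH:5]`

We start with the bonds: C7-C5 forms and C4-C3 forms. Let us put the two molecules on the board, `C/[N+:8]([CH2-:4])=[CH:7]/C#N` and `CC(C)(C)[C:3]#[CH:5]`. In the ylide, N8 carries the formal positive charge and a methyl group, C4 is the methylene end with the formal negative charge, and C7 bears the cyano group. In the alkyne, C3 holds the tert-butyl group and C5 is the end with the hydrogen. C4 and C7 are both joined to N8, and C3 is joined to C5, so the two new bonds close a five-membered ring. That ring is `CC(C)(C)[C:3]1=[CH:5][C@H:7](C#N)[N:8](C)[CH2:4]1`, in which C5-C3 drops to a double bond and N8-C7 drops to a single bond.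

The saddle point and the minima on both sides of it are optimised at B3LYP-D3(BJ)/def2-SVP. Every other level on our board is a single point on those same structures. What do we want to know? How high is the barrier at the level of the geometries? And what does each of the other levels do to that number?

Here is our convention for the energies: the level is B3LYP-D3(BJ)/def2-SVP in the gas phase and the energies are given in electronic energy, unless something else is named; a barrier is counted from the separated molecules.

We take the shifts in the order of the names, staying with the starting basis set to begin with. Set against B3LYP-D3(BJ)/def2-SVP, PBE0-D3(BJ)/def2-SVP//B3LYP-D3(BJ)/def2-SVP lowers the barrier, counted from the separated molecules, by 1.1 kcal/mol, both in electronic energy in the gas phase. Next in that group, set against B3LYP-D3(BJ)/def2-SVP, ωB97X-D/def2-SVP//B3LYP-D3(BJ)/def2-SVP raises the barrier, counted from the separated molecules, by 1.8 kcal/mol, both in electronic energy in the gas phase.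

Now we turn to the levels with the other basis set. Set against B3LYP-D3(BJ)/def2-SVP, B3LYP-D3(BJ)/def2-TZVP//B3LYP-D3(BJ)/def2-SVP raises the barrier, counted from the separated molecules, by 2.9 kcal/mol, both in electronic energy in the gas phase. Then, set against B3LYP-D3(BJ)/def2-SVP, M06-2X/def2-TZVP//B3LYP-D3(BJ)/def2-SVP raises the barrier, counted from the separated molecules, by 3.0 kcal/mol, both in electronic energy in the gas phase. And to finish the row, set against B3LYP-D3(BJ)/def2-SVP, ωB97M-V/def2-TZVP//B3LYP-D3(BJ)/def2-SVP raises the barrier, counted from the separated molecules, by 2.3 kcal/mol, both in electronic energy in the gas phase.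

With the shifts written down, we put the barriers themselves beside them, in the same order. At the geometry's own level the calculation gives a 2.6 kcal/mol barrier in electronic energy above the separated molecules at B3LYP-D3(BJ)/def2-SVP in the gas phase. The single points give a 1.5 kcal/mol barrier in electronic energy above the separated molecules at PBE0-D3(BJ)/def2-SVP//B3LYP-D3(BJ)/def2-SVP in the gas phase. Beside it we write a 4.4 kcal/mol barrier in electronic energy above the separated molecules at ωB97X-D/def2-SVP//B3LYP-D3(BJ)/def2-SVP in the gas phase. Then comes a 5.4 kcal/mol barrier in electronic energy above the separated molecules at B3LYP-D3(BJ)/def2-TZVP//B3LYP-D3(BJ)/def2-SVP in the gas phase. After that we have a 5.6 kcal/mol barrier in electronic energy above the separated molecules at M06-2X/def2-TZVP//B3LYP-D3(BJ)/def2-SVP in the gas phase. The row of barriers ends with a 4.9 kcal/mol barrier in electronic energy above the separated molecules at ωB97M-V/def2-TZVP//B3LYP-D3(BJ)/def2-SVP in the gas phase.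

The reaction energies get a corner of the board to themselves. For the ring closure the computed value is a reaction energy of -72.8 kcal/mol in electronic energy between the separate, relaxed molecules of the two sides at B3LYP-D3(BJ)/def2-SVP in the gas phase. We then find a reaction energy of -82.9 kcal/mol in electronic energy between the separate, relaxed molecules of the two sides at PBE0-D3(BJ)/def2-SVP//B3LYP-D3(BJ)/def2-SVP in the gas phase. Next to it stands a reaction energy of -81.9 kcal/mol in electronic energy between the separate, relaxed molecules of the two sides at ωB97X-D/def2-SVP//B3LYP-D3(BJ)/def2-SVP in the gas phase. We continue with a reaction energy of -65.5 kcal/mol in electronic energy between the separate, relaxed molecules of the two sides at B3LYP-D3(BJ)/def2-TZVP//B3LYP-D3(BJ)/def2-SVP in the gas phase. Under that goes a reaction energy of -71.2 kcal/mol in electronic energy between the separate, relaxed molecules of the two sides at M06-2X/def2-TZVP//B3LYP-D3(BJ)/def2-SVP in the gas phase. The final entry is a reaction energy of -76.5 kcal/mol in electronic energy between the separate, relaxed molecules of the two sides at ωB97M-V/def2-TZVP//B3LYP-D3(BJ)/def2-SVP in the gas phase.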